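Let us start with what is on the board: `O=c1o[cH:8][c:7](Cl)[cH:5][cH:1]1.CS[C:2]#[CH:9]>>CS[C:2]1=[CH:9][C@@H:1]2C(=O)O[C@H:8]1[C:7](Cl)=[CH:5]2`. C1 sits next to the ring carbonyl. C8 is bonded to the ring oxygen and to C7, and C7 carries the chlorine. C5 carries hydrogen and links C7 to C1. On the alkyne, C2 carries the methylthio group and C9 carries hydrogen. We see two bonds form, C1-C9 and C8-C2, and in the drawn product the carbonyl carbon and the ring oxygen bridge C1 and C8.

As drawn, from left to right, this step is a Diels-Alder reaction of a 2-pyrone with an alkyne.

From these structures the forecaster reasoned that the chlorine on C7 and the carbonyl next to C1 would pull electron density from the diene. It reasoned that the methylthio group would donate into the alkyne, and that this polarity match would bring the barrier below that of an unactivated alkyne. The forecaster thought that the planar conjugated ring would cost more than an open-chain diene. It argued that alkynes would still be sluggish partners because they must bend strongly on the way to the transition state.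

For the far end of the step, the forecaster reasoned that two pi bonds giving way to two sigma bonds would be strongly favourable. It expected part of that gain to be offset by the lost delocalisation of the pyrone and by the new bridged framework, and it judged the adduct to be less stabilised for carrying that short bridge. It expected a downhill step overall.

Now we need a common footing for the numbers. What follows is electronic energy at ωB97M-V/def2-TZVP on geometries from B3LYP-D3(BJ)/def2-SVP in the gas phase wherever nothing else is named, with each barrier counted from the separated molecules. The calculation gives a barrier of 19.2 kcal/mol in electronic energy above the separated molecules at ωB97M-V/def2-TZVP//B3LYP-D3(BJ)/def2-SVP in the gas phase. The blind forecast of 25.0 kcal/mol for the barrier in electronic energy above the separated molecules at ωB97M-V/def2-TZVP//B3LYP-D3(BJ)/def2-SVP in the gas phase lies 5.8 kcal/mol over the calculated value.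

From where do we count? The two partners also form a complex, and from there we read a barrier of 24.7 kcal/mol in electronic energy above the complex of the two partners at ωB97M-V/def2-TZVP//B3LYP-D3(BJ)/def2-SVP in the gas phase. How far apart do the two zeros lie on the level of the geometries? Counted from the complex of the two partners the barrier in electronic energy at B3LYP-D3(BJ)/def2-SVP in the gas phase is 7.2 kcal/mol higher than counted from the separated molecules. The depth of the complex is no sharp number here: in a double-zeta basis close partners borrow each other's basis functions, and that lowers both the complex and the transition state by a few kcal/mol against the separated molecules.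

Next we keep the geometries as they are and change the method and the basis set. On the geometries optimised at B3LYP-D3(BJ)/def2-SVP, the saddle point's and those of the minima on both sides, the barrier in electronic energy above the separated molecules in the gas phase comes to 15.0 kcal/mol at B3LYP-D3(BJ)/def2-SVP, 17.7 kcal/mol at B3LYP-D3(BJ)/def2-TZVP, 16.9 kcal/mol at M06-2X/6-31G(d), 19.5 kcal/mol at M06-2X/def2-TZVP and 19.2 kcal/mol at ωB97M-V/def2-TZVP. We can write each change as a shift on the board. In electronic energy in the gas phase, the change from B3LYP-D3(BJ)/def2-SVP to B3LYP-D3(BJ)/def2-TZVP//B3LYP-D3(BJ)/def2-SVP raises the barrier, counted from the separated molecules, by 2.7 kcal/mol. In electronic energy in the gas phase, the change from B3LYP-D3(BJ)/def2-SVP to M06-2X/6-31G(d)//B3LYP-D3(BJ)/def2-SVP raises the barrier, counted from the separated molecules, by 1.9 kcal/mol. In electronic energy in the gas phase, the change from B3LYP-D3(BJ)/def2-SVP to M06-2X/def2-TZVP//B3LYP-D3(BJ)/def2-SVP raises the barrier, counted from the separated molecules, by 4.5 kcal/mol.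

That leaves the place where the step leads. The two ends of the path show a reaction energy of -38.5 kcal/mol in electronic energy between the minima at the two ends of the path at ωB97M-V/def2-TZVP//B3LYP-D3(BJ)/def2-SVP in the gas phase. The geometry's own level has a reaction energy of -35.4 kcal/mol in electronic energy between the minima at the two ends of the path at B3LYP-D3(BJ)/def2-SVP in the gas phase. The separate molecules give a reaction energy of -44.1 kcal/mol in electronic energy between the separate, relaxed molecules of the two sides at ωB97M-V/def2-TZVP//B3LYP-D3(BJ)/def2-SVP in the gas phase. The blind forecast of -21.0 kcal/mol for the reaction energy in electronic energy between the separate, relaxed molecules of the two sides at ωB97M-V/def2-TZVP//B3LYP-D3(BJ)/def2-SVP in the gas phase lies 23.1 kcal/mol over the calculated value.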